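What do people mean by the barrier of this step, when one saddle point seems to carry several numbers?

Let us start from the drawing, because everything else hangs on it: `C[CH:7]=[N+:1]=[N-:2].Fc1ccccc1C[C:8]#[CH:3]>>C[C@H:7]1[N:1]=[N:2][CH:3]=[C:8]1Cc1ccccc1F`. On the left, C7 bears a methyl group and one hydrogen and is joined to N1, which carries the positive formal charge, while N2, at the end of the chain, carries the negative one. In the other partner, C3 is the terminal carbon with its hydrogen, and C8 bears a methylene group that links it to a benzene ring with a fluorine ortho to that methylene. Two bonds form, C7-C8 and N2-C3. C7-N1 drops to a single bond. C8-C3, a triple bond on the left, stands as a double bond on the right. The product has a ring of five atoms, C7, N1, N2, C3 and C8, and the methyl group, the hydrogen on C3 and the methylene link all stay in place on it.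

As drawn, from left to right, this step is a 1,3-dipolar cycloaddition of a diazo compound to an alkyne.

So there is one saddle point between these two ends. How high does it stand? And what happens to that number as we pass from one kind of energy to the next? We need a convention before we can quote anything. For this step, the level is ωB97M-V/def2-TZVP//B3LYP-D3(BJ)/def2-SVP in the gas phase, the energies are given in electronic energy and a barrier is counted from the complex of the two partners, unless something else is named.

On that footing, the calculation finds a barrier of 18.7 kcal/mol at ωB97M-V/def2-TZVP//B3LYP-D3(BJ)/def2-SVP in the gas phase, in electronic energy, above the complex of the two partners. What about vibrations at absolute zero? The next rung of the ladder is a barrier of 19.3 kcal/mol at ωB97M-V/def2-TZVP//B3LYP-D3(BJ)/def2-SVP in the gas phase, in electronic energy with zero-point energy, above the complex of the two partners. Thermal terms come next, and the saddle point then shows a barrier of 18.1 kcal/mol at ωB97M-V/def2-TZVP//B3LYP-D3(BJ)/def2-SVP in the gas phase, in enthalpy, above the complex of the two partners.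

Now for the quantity most people have in mind. The activation quantity that enters the rate constant in transition-state theory is the difference, at fixed temperature and pressure, in thermodynamic potential between the saddle point and the state it is counted from. For our step this is a barrier of 22.1 kcal/mol at ωB97M-V/def2-TZVP//B3LYP-D3(BJ)/def2-SVP in the gas phase, in free energy (harmonic, 1 atm), above the complex of the two partners. How are the low vibrational modes treated? The other treatment brings a barrier of 21.0 kcal/mol at ωB97M-V/def2-TZVP//B3LYP-D3(BJ)/def2-SVP in the gas phase, in free energy (low modes after Grimme, 1 atm), above the complex of the two partners. And which standard state do we take? The other choice of standard state yields a barrier of 22.1 kcal/mol at ωB97M-V/def2-TZVP//B3LYP-D3(BJ)/def2-SVP in the gas phase, in free energy (harmonic, 1 M), above the complex of the two partners. With both choices made the other way, the step has a barrier of 21.0 kcal/mol at ωB97M-V/def2-TZVP//B3LYP-D3(BJ)/def2-SVP in the gas phase, in free energy (low modes after Grimme, 1 M), above the complex of the two partners.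

Last, let us look past the saddle point to the ring product. The step has a -51.1 kcal/mol reaction energy at B3LYP-D3(BJ)/def2-SVP in the gas phase, in electronic energy, between the minima at the two ends of the path. It also has a -54.6 kcal/mol reaction energy at ωB97M-V/def2-TZVP//B3LYP-D3(BJ)/def2-SVP in the gas phase, in electronic energy, between the minima at the two ends of the path.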